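Student: How high is the barrier for taking two hydrogens off `CN1[CH2:7][CH:5]=[C:4](Cl)[CH2:9]1`, and what does the transition state look like?

Tutor: Let us begin with a forecaster who could see the structures, the bonds that change, the level and the medium, but could see no number from the calculation. The drawing offers plenty to work with. The ring has five atoms: the nitrogen with its methyl group, C7, C5, C4 with its chlorine, and C9. C5 and C4 share the double bond of the ring. C7 and C9 both stand next to the nitrogen, and each carries a hydrogen that leaves: H7 on C7 and H9 on C9. H7-C7 and C9-H9 break, and H7-H9 forms. Within the ring, C5-C4 drops to a single bond, while C7-C5 and C4-C9 each rise to a double bond.

As drawn, from left to right, this step is a loss of dihydrogen from a five-membered ring (a 1,4-elimination across the ring).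

Now follow the forecaster's thinking. The forecaster reasoned that the two carbon-hydrogen bonds would have to stretch a long way before the new bond between the hydrogens gave back much energy. It reasoned that the two hydrogens started far apart. The forecaster thought that the nitrogen lone pair would feed the growing pi system and ease the loss of H9 from C9. It judged that the chlorine on C4 should matter little. The forecaster concluded that the barrier should lie somewhat below that of an all-carbon ring losing its hydrogens in the same way. The forecaster judged the bond changes to be synchronous by nature and concluded that the transition state should be central. The forecaster pictured H7-C7 clearly stretched there and expected H7-H9 to be shortened but still beyond its final length.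

Now to the calculation, and one convention for everything below: what follows is electronic energy at ωB97M-V/def2-TZVP on geometries from B3LYP-D3(BJ)/def2-SVP in the gas phase wherever nothing else is named, with each barrier counted from the reactant at its lowest located minimum. The barrier in electronic energy above the reactant at its lowest located minimum in the gas phase, always with the saddle point and the minima on both sides as optimised at B3LYP-D3(BJ)/def2-SVP, comes to 46.9 kcal/mol at B3LYP-D3(BJ)/def2-SVP, 46.3 kcal/mol at PBE0-D3(BJ)/def2-TZVP, 51.0 kcal/mol at ωB97X-D/6-311+G(d,p), 50.2 kcal/mol at ωB97X-D/def2-SVP and 49.3 kcal/mol at ωB97M-V/def2-TZVP. The blind forecast of 41.0 kcal/mol for the barrier in electronic energy above the reactant at its lowest located minimum at ωB97M-V/def2-TZVP//B3LYP-D3(BJ)/def2-SVP in the gas phase lies 8.3 kcal/mol under the calculated value. For the whole step, the calculation arrives at a reaction energy of 7.7 kcal/mol in electronic energy between the separate, relaxed molecules of the two sides at ωB97M-V/def2-TZVP//B3LYP-D3(BJ)/def2-SVP in the gas phase.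

Next, look at the saddle point itself, which has a single imaginary frequency of 1635i cm-1. Of the stretching of the three forming and breaking bonds in the imaginary mode, H7-H9 makes up 58%. The carbon-hydrogen bond on C7 begins with H7-C7 at 1.12 Å at the reactant end of the path, and the optimised saddle point has H7-C7 at 1.51 Å at the transition state. The forecast of 1.48 Å for H7-C7 is 0.03 Å shorter than the calculated value and counts as a hit. Between the two hydrogens, the structure has H7-H9 at 1.11 Å, and the path ends with H7-H9 at 0.76 Å at the product end of the path. The blind forecast of 1.02 Å for H7-H9 at the transition state is 0.09 Å shorter than the calculated value and counts as a hit. On the other side of the ring, H7-C7 at the transition state, 1.51 Å, and C9-H9, 1.50 Å, are about the same.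

What about the electrons? Bond orders are Wiberg bond orders in the IAO basis and charges are IAO charges, at B3LYP-D3(BJ)/def2-SVP. The ring bonds at the saddle point are C7-C5 with a bond order of 1.20 at the transition state, C4-C9 with a bond order of 1.18 and C5-C4 with a bond order of 1.62. H7 starts with 0.10 e on H7 at the reactant end of the path and then has -0.02 e on H7 at the transition state. Its partner starts with 0.10 e on H9 at the reactant end of the path and then has -0.01 e on H9 at the transition state.

Last comes the timing of the whole change. Along the path the bonds change in one stage. H7-H9 has made 40% of its change in bond order at the transition state, and H7-C7 has made 48% of its change in bond order. The three forming and breaking bonds have made 46% of their change in bond order on average. On the question of where the saddle point stands along the path, the blind forecast that the transition state would be central holds: the saddle point is central.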